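How hard is it for `C[C@@H:6](C[Si](C)(C)C)[C:3](=O)[CH:5]=[N+:2]=[N-:8]` to shed dinitrogen and shift its alkyl group, and what does the transition state of that step look like?

The forecaster reasoned that dinitrogen was an excellent leaving group and that its departure should lead the whole step. Follow that thought with me, and keep the drawing in front of you. C5 carries the two diazo nitrogens and is bonded to the carbonyl carbon C3. C3 is bonded to C6, which bears a methyl group and a trimethylsilylmethyl group. In this one step C5-N2 breaks, C6-C3 breaks and C6-C5 forms, and C3-C5 rises to a double bond and N2-N8 to a triple bond. The products are `C[C@H](C=C=O)C[Si](C)(C)C` and `N#N`.

Now back to the reasoning, one link at a time. The forecaster expected C5 to become carbene-like and electron-deficient as C5-N2 stretched, and expected that deficiency to pull C6 across. It pictured C6 bridging C3 and C5 with partial positive character. The forecaster reasoned that the carbon-silicon bond one atom away should donate into that bridging carbon, and that a secondary C6 should help as well. The forecaster concluded that both effects should make the migration easier than for an unsubstituted alkyl group and should keep the barrier down. For the geometry, the forecaster expected C6-C3 to be stretched but unbroken and C6-C5 to be still long. The forecaster judged that nitrogen loss would run ahead of the carbon shift, and it concluded that the overall position would be central rather than late.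

With that reasoning laid out, we can turn to the calculation, one item at a time. For everything that comes next, energies are given in electronic energy at ωB97M-V/def2-TZVP//B3LYP-D3(BJ)/def2-SVP in the gas phase, unless something else is named, and a barrier is counted from the minimum at the reactant end of the path.

Start with the height of the step. The computed path has a barrier of 38.9 kcal/mol in electronic energy above the minimum at the reactant end of the path at ωB97M-V/def2-TZVP//B3LYP-D3(BJ)/def2-SVP in the gas phase. The blind forecast of 28.0 kcal/mol for the barrier in electronic energy above the minimum at the reactant end of the path at ωB97M-V/def2-TZVP//B3LYP-D3(BJ)/def2-SVP in the gas phase was 10.9 kcal/mol too low. Across the whole step, the calculation arrives at a reaction energy of -33.6 kcal/mol in electronic energy between the minima at the two ends of the path at ωB97M-V/def2-TZVP//B3LYP-D3(BJ)/def2-SVP in the gas phase.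

Next, let us go to the geometry of the saddle point, taking one bond at a time. For the new bond, the optimised structures have C6-C5 at 1.52 Å at the product end of the path, against C6-C5 at 2.29 Å at the transition state. The forecast of 2.10 Å for C6-C5 was 0.19 Å too short.

Now the bond that ties the migrating carbon to the carbonyl carbon. Here we find C6-C3 at 1.53 Å at the reactant end of the path, against C6-C3 at 1.66 Å at the transition state. The forecast of 1.70 Å for C6-C3 was 0.04 Å too long, which counts as a hit.

The third bond to look at is the one to the leaving nitrogen. It shows C5-N2 at 1.31 Å at the reactant end of the path, against C5-N2 at 2.17 Å at the transition state.

Lengths alone give only part of the answer, so let us ask how far each bond has come. One definition comes in here: charges are IAO charges and bond orders are Wiberg bond orders in the IAO basis, at B3LYP-D3(BJ)/def2-SVP. Of the two breaking bonds, the bond order of C6-C3 at the transition state, 0.71, is larger than that of C5-N2, 0.22. The new bond and the bond between the two carbons of the future ketene show a bond order of 0.19 for C6-C5 at the transition state and a bond order of 1.49 for C3-C5. The leaving nitrogen pair has a bond order of 2.91 for N2-N8. N2 itself carries 0.26 e on N2 at the reactant end of the path, against 0.02 e on N2 at the transition state.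

Measured as progress, each bond can be set on the same scale. C5-N2 has made 84% of its change in bond order, and C6-C3 has made 26% of its change in bond order. C6-C5 has made 20% of its change in bond order, and the three forming and breaking bonds have made 43% of their change in bond order on average. At the transition state, C5-N2 is further along than C6-C3. The step as a whole has a synchronicity of 0.53 at the transition state. Along the path the bonds change in one stage.

One item remains, the place of the saddle point along the path. The blind forecast that the transition state would be central holds: this is a central transition state.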